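In `FC(F)C[C:5]#[CH:6].C[BH:4]C>>C[B:4](C)/[CH:6]=[CH:5]/CC(F)F`, two bonds have to form, C6-B4 and C5-H4, and one has to break, B4-H4. C6 is the terminal carbon of the alkyne and carries one hydrogen. C5 carries the chain that ends in the difluoromethyl group. B4 carries two methyl groups and H4. The C6-C5 triple bond of the alkyne stands as a double bond in the product.

As drawn, from left to right, this step is a hydroboration of an alkyne by a free monomeric borane, boron and hydrogen adding to one side over four centres.

How high is the barrier of this step, and which number deserves that name? Does the answer change with the kind of energy? Does it change with the point from which the climb is counted?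

Start with the plain convention: unless something else is named, an energy here is an electronic energy at ωB97M-V/def2-TZVP on geometries from B3LYP-D3(BJ)/def2-SVP in the gas phase, and a barrier is counted from the separated molecules. The calculation finds a 2.5 kcal/mol barrier in electronic energy above the separated molecules at ωB97M-V/def2-TZVP//B3LYP-D3(BJ)/def2-SVP in the gas phase.

What becomes of that saddle point once vibrations and thermal terms enter the count? The first rung of the ladder is a 4.4 kcal/mol barrier in electronic energy with zero-point energy above the separated molecules at ωB97M-V/def2-TZVP//B3LYP-D3(BJ)/def2-SVP in the gas phase. Next comes a 3.5 kcal/mol barrier in enthalpy above the separated molecules at ωB97M-V/def2-TZVP//B3LYP-D3(BJ)/def2-SVP in the gas phase. The rung above that holds a 16.5 kcal/mol barrier in free energy (harmonic, 1 atm) above the separated molecules at ωB97M-V/def2-TZVP//B3LYP-D3(BJ)/def2-SVP in the gas phase. A different handling of the soft vibrations leads to a 17.1 kcal/mol barrier in free energy (low modes after Grimme, 1 atm) above the separated molecules at ωB97M-V/def2-TZVP//B3LYP-D3(BJ)/def2-SVP in the gas phase.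

Does the choice of reference state matter as well? A standard state says at which pressure or concentration each species is taken to be present when its free energy is counted, and for a dissolved species that reference is a fixed concentration. The same saddle point then carries a 14.6 kcal/mol barrier in free energy (harmonic, 1 M) above the separated molecules at ωB97M-V/def2-TZVP//B3LYP-D3(BJ)/def2-SVP in the gas phase. Beside it stands a 15.2 kcal/mol barrier in free energy (low modes after Grimme, 1 M) above the separated molecules at ωB97M-V/def2-TZVP//B3LYP-D3(BJ)/def2-SVP in the gas phase.

Where does the count begin? Everything so far starts from `C#CCC(F)F` and `CBC` apart, and the two partners also have a zero of their own once they have met. From this second zero the calculation has a 6.6 kcal/mol barrier in electronic energy above the complex of the two partners at ωB97M-V/def2-TZVP//B3LYP-D3(BJ)/def2-SVP in the gas phase. Beside it stands a 9.4 kcal/mol barrier in free energy (harmonic, 1 atm) above the complex of the two partners at ωB97M-V/def2-TZVP//B3LYP-D3(BJ)/def2-SVP in the gas phase.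

How far apart do the two zeros lie? Counted from the complex of the two partners the barrier in electronic energy at B3LYP-D3(BJ)/def2-SVP in the gas phase is 5.6 kcal/mol higher than counted from the separated molecules. One caution: in a basis of this size each partner borrows the other's basis functions once the two are close, which lowers the complex and the transition state by a few kcal/mol against the separated molecules (basis-set superposition).

Where does the step lead, once `CB(C)/C=C/CC(F)F` has formed?

The path shows a reaction energy of -48.7 kcal/mol in electronic energy between the minima at the two ends of the path at B3LYP-D3(BJ)/def2-SVP in the gas phase.

The step has a reaction energy of -46.7 kcal/mol in electronic energy between the minima at the two ends of the path at ωB97M-V/def2-TZVP//B3LYP-D3(BJ)/def2-SVP in the gas phase.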